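Which atoms of these two ketenes end up bonded to which, and what does each of them carry?

Begin with the groups on the left of `O=[C:3]=[CH:6]Cl.BrC=[C:8]=[O:1]>>O=[C:3]1[C@@H:6](Cl)/[C:8](=C\Br)[O:1]1`: chlorine and hydrogen sit on C6, the end carbon of one ketene, and next to C6 stands its central carbon C3, which bears a terminal oxygen. In the other ketene, O1 is the oxygen on the central carbon C8, and next to C8 stands a carbon bearing bromine and hydrogen.

As drawn, from left to right, this step is a [2+2] cycloaddition of two ketenes to a 4-alkylidene beta-lactone (the diketene type).

The right side is one molecule, a four-membered ring of C3, C6, C8 and O1, with a carbonyl oxygen on C3, chlorine on C6 and an exocyclic double bond from C8 to the bromine-bearing carbon. Two bonds form and none breaks: C6-C8 joins the two ketenes through carbon, and C3-O1 closes the ring through oxygen. C6-C3 drops to a single bond, and C8-O1 drops to a single bond.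

By reaction energy is meant the difference between the separate, relaxed molecules of the two sides; both levels are run on one set of geometries, from B3LYP-D3(BJ)/def2-SVP; electronic energies in the gas phase are used throughout.

At B3LYP-D3(BJ)/def2-SVP this step's reaction energy is -35.4 kcal/mol; at B3LYP-D3(BJ)/def2-TZVP it is -29.6 kcal/mol; the shift is +5.8 kcal/mol.

In this class, with 134 steps counted, the median shift is +6.4 kcal/mol and eight of ten fall between +5.9 kcal/mol and +7.2 kcal/mol; not among those counted, this step lies under that span.

For a further step in this class, the estimate of the reaction energy at B3LYP-D3(BJ)/def2-TZVP is the value at B3LYP-D3(BJ)/def2-SVP plus 6.4 kcal/mol, give or take 0.8 kcal/mol, that span's farthest reach from its median; the margin is on the shift between the two levels alone, not on how accurate either level is.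

This step by the rule: -35.4 kcal/mol plus 6.4 kcal/mol comes to -29.0 kcal/mol; the calculation at B3LYP-D3(BJ)/def2-TZVP has -29.6 kcal/mol; 0.6 kcal/mol apart, inside the margin; a step beyond the span's end nearer the median can still lie inside the margin, which is the span's longer side. B3LYP-D3(BJ)/def2-TZVP puts this step's reaction energy too high: on the same geometries ωB97M-V/def2-TZVP gives -35.6 kcal/mol.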